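`FC(F)(F)[C:7]#[N+:3][S-:4].C[CH:6]=[O:2]`

Nothing here is taken on trust, so start with what the drawing alone can show. On the nitrile sulfide, C7 carries the trifluoromethyl group and is triple-bonded to N3; N3 bears a formal plus charge and is joined to S4, which bears a formal minus charge and has no other neighbour. On the carbonyl side, C6 carries a methyl group and a hydrogen and is double-bonded to O2, and O2 has no other neighbour. The step as drawn is `FC(F)(F)[C:7]#[N+:3][S-:4].C[CH:6]=[O:2]>>C[C@@H:6]1[C:7](C(F)(F)F)=[N:3][S:4][O:2]1`.

On the left, C7 and C6 share no bond, and S4 and O2 share none. Two bonds form, C7-C6 and S4-O2. C6-O2 drops to a single bond, and C7-N3 goes from a triple to a double bond. The formal charges on N3 and S4 are gone on the right-hand side, where C7 still holds the trifluoromethyl group and C6 still holds the methyl group. The molecule on that side carries a five-membered ring.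

The step drawn here, read from left to right, is a 1,3-dipolar cycloaddition of a nitrile sulfide to a carbonyl group. This way round is computed here as a rival to the other one; whether partners of these two kinds take it in an experiment is not said here.

Numbers need their terms stated. Throughout, energies are given in electronic energy at B3LYP-D3(BJ)/def2-SVP in the gas phase, unless something else is named, and a barrier is counted from the complex of the two partners. For the bonds, the bond orders are of Wiberg's kind, in the IAO basis. The path has a single stage.

Take the distances: how far apart do C7 and C6 stand, and S4 and O2, near the start of the stretch in which these bonds change? 3% into the stretch of the path in which the bonds change, the electronic energy at B3LYP-D3(BJ)/def2-SVP in the gas phase stands at 8.3 kcal/mol above the complex of the two partners; C7-C6 is 2.54 Å long (bond order 0.06), S4-O2 is 2.84 Å long (0.04).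

Where does the transition state lie? The transition state lies at 47% of the stretch of the path in which the bonds change.

How high is the barrier to joining C7 to C6 and S4 to O2? The calculation gives a barrier in electronic energy above the complex of the two partners at B3LYP-D3(BJ)/def2-SVP in the gas phase that comes to 17.0 kcal/mol. Beside it stands a barrier in electronic energy above the complex of the two partners at ωB97M-V/def2-TZVP//B3LYP-D3(BJ)/def2-SVP in the gas phase that comes to 19.1 kcal/mol.

How far along are the changing bonds, C7-C6 and S4-O2 among them, at the transition state? Judged by how far the bond changes have come at the transition state, 37% on average (under 40% early, over 60% late), the transition state is early; the per cent of the stretch says where it lies on the way, which is another measure.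

And past that saddle point, what has become of C7-C6 and S4-O2? 75% into the stretch of the path in which the bonds change, the electronic energy at B3LYP-D3(BJ)/def2-SVP in the gas phase stands at 5.7 kcal/mol above the complex of the two partners; C7-C6 is 1.64 Å long (bond order 0.85), S4-O2 is 2.23 Å long (0.61).

Finished there? At 75% of that stretch the path is not yet at its end: the energy there lies 22.6 kcal/mol above the minimum at the product end of the path. The step comes to a reaction energy in electronic energy between the minima at the two ends of the path at B3LYP-D3(BJ)/def2-SVP in the gas phase that comes to -16.9 kcal/mol. On the same geometries the more reliable ωB97M-V/def2-TZVP gives this step a reaction energy of -30.6 kcal/mol.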